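`C/[N+:5]([CH2-:2])=[CH:6]/c1ccc(F)cc1.FC(F)(F)[CH:9]=[CH2:8]>>C[N:5]1[CH2:2][CH2:8][C@@H:9](C(F)(F)F)[C@H:6]1c1ccc(F)cc1`

`C/[N+:5]([CH2-:2])=[CH:6]/[C:3](C)=O.FC(F)(F)[CH:9]=[CH2:8]>>C[N:5]1[CH2:2][CH2:8][C@@H:9](C(F)(F)F)[C@H:6]1[C:3](C)=O`

One class holds both reactions shown: taken from left to right as drawn, either one is a 1,3-dipolar cycloaddition of an azomethine ylide to an alkene.

In the 4-fluorophenyl member and the acetyl member alike, the left-hand side holds one alkene, with C8 as its terminal methylene carbon and C9 bearing a trifluoromethyl group, and one ylide built on N5. That nitrogen carries a methyl group and a formal positive charge; it is bonded to C2, a methylene carbon with a formal negative charge, and by a double bond to C6. The right-hand side of each reaction is a single molecule, a saturated five-membered ring of N5, C2, C8, C9 and C6. This ring has two bonds that the left-hand side lacks: C6-C9 and C2-C8. C9-C8 drops to a single bond, C6-N5 drops to a single bond, and the two formal charges are gone. The one group that is changed is the substituent on C6: a 4-fluorophenyl ring in the 4-fluorophenyl member, and in the acetyl member an acetyl group joined through its carbonyl carbon, C3. On the left-hand side this group stands directly on an atom of the ylide's double bond. On the right-hand side it stands on that same atom, C6, now a ring carbon bonded to N5 and C9. In both members, then, the changed group sits on an atom whose bonds change.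

A reaction energy is, for both members, the difference between the separate, relaxed molecules of the two sides, left-hand side subtracted from right-hand side; the reaction energies compared are electronic ones, for the gas phase; the same structures, those optimised at B3LYP-D3(BJ)/def2-SVP, are used at both levels; lower means more negative or less positive, and a lower member is named only where the two differ by more than 1.0 kcal/mol.

For the reaction energy at B3LYP/def2-SVP the calculation returns -58.8 kcal/mol for the 4-fluorophenyl member and -45.2 kcal/mol for the acetyl member; the 4-fluorophenyl member's reaction energy is the lower of the two, by 13.6 kcal/mol.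

At B3LYP-D3(BJ)/def2-SVP, -67.8 kcal/mol is computed as the reaction energy of the 4-fluorophenyl member, -54.0 kcal/mol as that of the acetyl member: the 4-fluorophenyl member is lower in reaction energy by 13.8 kcal/mol.

On paper, the acetyl member's reaction forwards and the 4-fluorophenyl member's backwards add up to an exchange, whose energy is the acetyl member's reaction energy less the 4-fluorophenyl member's.

Between B3LYP/def2-SVP and B3LYP-D3(BJ)/def2-SVP the shifts in reaction energy are -9.0 kcal/mol for the 4-fluorophenyl member, -8.8 kcal/mol for the acetyl member; the difference reads +13.6 kcal/mol at B3LYP/def2-SVP and +13.8 kcal/mol at B3LYP-D3(BJ)/def2-SVP and so changes by 0.2 kcal/mol.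

From 354 reactions of this class 381 pairs were formed and counted: the median sizes are 7.8 kcal/mol for the shift of a reaction energy and 0.7 kcal/mol for the change of a difference; in eight pairs out of ten the change stays at 1.3 kcal/mol or less; 302 pairs can be ranked at B3LYP/def2-SVP, and at B3LYP-D3(BJ)/def2-SVP the ranking is unchanged in 269, reversed in 2 and lost, as too close, in 31; that count includes this pair.

If a further pair from the class is to be judged, no correction is applied: the difference at B3LYP/def2-SVP is taken over at B3LYP-D3(BJ)/def2-SVP, and eight times out of ten that misses by 1.3 kcal/mol or less; the lower member stays the lower in 269 of 302 pairs that can be ranked; one reaction energy alone shifts by 7.8 kcal/mol in the median, at least double the 0.7 kcal/mol of a difference; the accuracy of either level is not what these counts test.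

This pair's own difference changes by 0.2 kcal/mol between the two settings, within the rule's 1.3 kcal/mol; and the 4-fluorophenyl member keeps the lower reaction energy from B3LYP/def2-SVP to B3LYP-D3(BJ)/def2-SVP.

How often such an estimate holds was counted on some computed cases of the class; for further cases it may hold less often.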